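Before any energy, what sits on the reacting atoms? The step is drawn as `FC(F)(F)/[CH:6]=[CH:5]/CCC/[CH:7]=[CH:4]/[CH:1]=[CH:8]/F>>FC(F)(F)[C@H:6]1[C@H:8](F)[CH:1]=[CH:4][C@@H:7]2CCC[C@@H:5]21`. C8 carries a fluorine, and C6 carries the trifluoromethyl group. C5 and C7 are linked by a tether of three methylene groups.

Which bonds have to change? C8-C6 forms, and C7-C5 forms. C1-C4 rises to a double bond, and C8-C1, C4-C7 and C6-C5 each drops to a single bond. The product as drawn has a six-membered ring of C6, C8, C1, C4, C7 and C5, and a five-membered ring that holds C5, C7 and the tether. The step drawn here, read from left to right, is an intramolecular Diels-Alder reaction.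

A sceptic asks next where the structures come from. The saddle point and the minima on both sides were optimised at B3LYP-D3(BJ)/def2-SVP, and at that saddle point the ring fusion is cis. Every other level here is a single point on those geometries. What has to be known now? How high is the barrier, what is the reaction energy, and how far does each number differ from one level to another? Unless something else is named, an energy here is an electronic energy at B3LYP-D3(BJ)/def2-SVP in the gas phase and a barrier is counted from the reactant at its lowest located minimum.

Start with the level of the geometry itself. The saddle point stands at a barrier of 21.3 kcal/mol at B3LYP-D3(BJ)/def2-SVP in the gas phase, in electronic energy, above the reactant at its lowest located minimum. The whole step carries a -36.3 kcal/mol reaction energy at B3LYP-D3(BJ)/def2-SVP in the gas phase, in electronic energy, between the reactant and the product, each at its lowest located minimum.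

What does B3LYP/6-31G(d) give on the same geometries? The calculation on those geometries brings a barrier of 28.5 kcal/mol at B3LYP/6-31G(d)//B3LYP-D3(BJ)/def2-SVP in the gas phase, in electronic energy, above the reactant at its lowest located minimum. For the whole step there is a -29.0 kcal/mol reaction energy at B3LYP/6-31G(d)//B3LYP-D3(BJ)/def2-SVP in the gas phase, in electronic energy, between the reactant and the product, each at its lowest located minimum. With B3LYP-D3(BJ)/def2-SVP as the reference, B3LYP/6-31G(d)//B3LYP-D3(BJ)/def2-SVP gives a barrier, counted from the reactant at its lowest located minimum, that is 7.2 kcal/mol higher, in electronic energy in the gas phase.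

What of M06-2X/6-31G(d)? The saddle point now stands at a barrier of 22.8 kcal/mol at M06-2X/6-31G(d)//B3LYP-D3(BJ)/def2-SVP in the gas phase, in electronic energy, above the reactant at its lowest located minimum. The step as a whole carries a -42.5 kcal/mol reaction energy at M06-2X/6-31G(d)//B3LYP-D3(BJ)/def2-SVP in the gas phase, in electronic energy, between the reactant and the product, each at its lowest located minimum. With B3LYP-D3(BJ)/def2-SVP as the reference, M06-2X/6-31G(d)//B3LYP-D3(BJ)/def2-SVP gives a barrier, counted from the reactant at its lowest located minimum, that is 1.5 kcal/mol higher, in electronic energy in the gas phase.

And with a different basis set, at M06-2X/6-311+G(d,p)? The answer for the saddle point is a barrier of 25.3 kcal/mol at M06-2X/6-311+G(d,p)//B3LYP-D3(BJ)/def2-SVP in the gas phase, in electronic energy, above the reactant at its lowest located minimum. For the whole step the answer is a -38.4 kcal/mol reaction energy at M06-2X/6-311+G(d,p)//B3LYP-D3(BJ)/def2-SVP in the gas phase, in electronic energy, between the reactant and the product, each at its lowest located minimum. With B3LYP-D3(BJ)/def2-SVP as the reference, M06-2X/6-311+G(d,p)//B3LYP-D3(BJ)/def2-SVP gives a barrier, counted from the reactant at its lowest located minimum, that is 4.0 kcal/mol higher, in electronic energy in the gas phase.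

One more level remains to be asked: what does ωB97X-D/6-311+G(d,p) say? On those geometries there comes a barrier of 28.2 kcal/mol at ωB97X-D/6-311+G(d,p)//B3LYP-D3(BJ)/def2-SVP in the gas phase, in electronic energy, above the reactant at its lowest located minimum. The whole step then carries a -38.8 kcal/mol reaction energy at ωB97X-D/6-311+G(d,p)//B3LYP-D3(BJ)/def2-SVP in the gas phase, in electronic energy, between the reactant and the product, each at its lowest located minimum. With B3LYP-D3(BJ)/def2-SVP as the reference, ωB97X-D/6-311+G(d,p)//B3LYP-D3(BJ)/def2-SVP gives a barrier, counted from the reactant at its lowest located minimum, that is 6.9 kcal/mol higher, in electronic energy in the gas phase.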